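The forecaster could see the drawn structures, the list of bonds that change, and the name of the method; no geometry, no energy and no bond order from the calculation lay before it. The reactant `[H]/N=[C:7]1/C[NH:3][C:5](O)=[C:9]1N` is a five-membered ring in which N3 is bonded to C5, C5 to C9 and C9 to C7, with a methylene group joining C7 back to N3. C5 bears a hydroxyl group, C9 an amino group, and C7 an exocyclic imine. In the step `[H]/N=[C:7]1/C[NH:3][C:5](O)=[C:9]1N>>[H]/N=[C:7]1/C[NH:3]1.N[C:9]#[C:5]O` the bond C9-C7 breaks, the bond N3-C5 breaks, and N3-C7 forms as a new bond. The products are the three-membered ring `[H]/N=C1/CN1` and the alkyne `NC#CO`, and the four reacting atoms form a ring of four at the transition state.

The forecaster reasoned that both products would be costly to make and that the reactant ring would be comparatively comfortable. It reasoned that a transition state for such a fragmentation should lie close to the products. The forecaster thought that the hydroxyl and amino groups could ease the departure of the two-carbon fragment, but it judged that this help would not offset the cost of making a small ring and an alkyne in one awkward motion. A very difficult fragmentation barrier was therefore expected. At the transition state the forecaster pictured C9-C7 as largely severed, and it expected N3-C7 to be still rather long.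

The geometry of the saddle point comes before any energy. For the closing bond, the calculation gives N3-C7 at 1.55 Å at the transition state, against N3-C7 at 1.37 Å at the product end of the path. On this length: the blind forecast of 1.90 Å for N3-C7 at the transition state is 0.35 Å longer than the calculated value. For the carbon-carbon bond of the ring, the calculation gives C9-C7 at 1.46 Å at the reactant end of the path and C9-C7 at 1.55 Å at the transition state. On this length: the forecast of 2.20 Å for C9-C7 is 0.65 Å longer than the calculated value. The third bond of the set appears in the calculated geometries with N3-C5 at 1.40 Å at the reactant end of the path and N3-C5 at 2.24 Å at the transition state.

The height of the saddle point needs a convention: barriers are counted from the minimum at the reactant end of the path; unless something else is named they are given in electronic energy, in the gas phase, at ωB97M-V/def2-TZVP//B3LYP-D3(BJ)/def2-SVP. The calculation gives a barrier in electronic energy above the minimum at the reactant end of the path at ωB97M-V/def2-TZVP//B3LYP-D3(BJ)/def2-SVP in the gas phase that comes to 122.2 kcal/mol. On the barrier: the blind forecast of 70.0 kcal/mol for the barrier in electronic energy above the minimum at the reactant end of the path at ωB97M-V/def2-TZVP//B3LYP-D3(BJ)/def2-SVP in the gas phase lies 52.2 kcal/mol under the calculated value. The product side of the path is described by a reaction energy of 88.2 kcal/mol in electronic energy between the minima at the two ends of the path at ωB97M-V/def2-TZVP//B3LYP-D3(BJ)/def2-SVP in the gas phase.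

What remains is how far each bond has come at the saddle point, and here the bond orders are of Wiberg's kind, in the IAO basis and the charges are IAO charges, at B3LYP-D3(BJ)/def2-SVP. According to the calculation, N3-C7 stands at 69% of its change in bond order at the transition state, and N3-C5 stands at 76% of its change in bond order. For the carbon-carbon bond, C9-C7 stands at 23% of its change in bond order. As for the sequence, along the path N3-C5 changes before C9-C7, and along the path N3-C7 changes before C9-C7. Over the set, the calculation finds that the three forming and breaking bonds have made 56% of their change in bond order on average at the transition state. On the position of the transition state: the blind forecast that the transition state would be late does not hold: this is a central transition state.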